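Let us start with what the forecaster had on the desk. It could see the structures, the bonds that change, the level and the medium. It could see no energy, no length and no charge from the calculation. Put yourself in that seat and read the drawing: `C=CC[N+:2](=[CH2:1])[O-:9].N#C/[CH:7]=[CH:5]\C#N>>C=CC[N:2]1[CH2:1][C@@H:7](C#N)[C@@H:5](C#N)[O:9]1`.

The step drawn here, read from left to right, is a 1,3-dipolar cycloaddition of a nitrone to an alkene.

Partner A is `C=CC[N+:2](=[CH2:1])[O-:9]`, which bears C1, N2 and O9, and partner B is `N#C/[CH:7]=[CH:5]\C#N`, which bears C5 and C7.

What can you read off before any arithmetic? Partner A is a chain of three atoms, with C1 and O9 at its ends and N2 between them, and the drawing puts a formal plus on N2 and a formal minus on O9. Partner B has a double bond between C7 and C5, and each of these carbons bears a cyano group. Two bonds form, C1-C7 and O9-C5. The product is a five-membered ring, and going round it you meet N2, C1, C7, C5 and O9. In the drawing, C1-N2 drops to a single bond, and so does C7-C5.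

So what would a forecaster make of this? The forecaster reasoned that two cyano groups would make partner B a good acceptor. It expected a low barrier above the complex of the two partners. It pictured a small electronic barrier with thermal terms on top. The forecaster reasoned that with a cyano group on each alkene carbon the asymmetry would come from partner A. It mistook C1 for the better nucleophile in forming its bond, though the nucleophilic end of a nitrone is the oxygen. It expected C1-C7 to be clearly shorter than O9-C5 at the saddle point. The forecaster concluded that a low barrier and a strongly exergonic ring closure would mean an early transition state with long new bonds.

Now open the calculation. How high is the climb? The level is ωB97M-V/def2-TZVP//B3LYP-D3(BJ)/def2-SVP in the gas phase, the energies are given in free energy (harmonic, 1 M) and a barrier is counted from the complex of the two partners, unless something else is named. This step's numbers are for its exo transition state, which lies above the endo one. One figure to hold in mind is a barrier that comes to 2.2 kcal/mol in electronic energy above the separated molecules at B3LYP-D3(BJ)/def2-SVP in the gas phase. The figure at stake here is a barrier that comes to 16.9 kcal/mol in free energy (harmonic, 1 M) above the complex of the two partners at ωB97M-V/def2-TZVP//B3LYP-D3(BJ)/def2-SVP in the gas phase. The blind forecast of 14.0 kcal/mol for the barrier in free energy (harmonic, 1 M) above the complex of the two partners at ωB97M-V/def2-TZVP//B3LYP-D3(BJ)/def2-SVP in the gas phase proved 2.9 kcal/mol too low. The step as a whole comes out with a -17.3 kcal/mol reaction energy in free energy (harmonic, 1 M) between the minima at the two ends of the path at ωB97M-V/def2-TZVP//B3LYP-D3(BJ)/def2-SVP in the gas phase.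

What does the saddle point look like? The path has a single stage, and the optimised structure carries a single imaginary frequency of 377i cm-1. Take the new carbon-carbon bond. The finished ring has C1-C7 at 1.55 Å at the product end of the path, and the saddle point has C1-C7 at 2.11 Å at the transition state. The forecast of 2.15 Å for C1-C7 proved 0.04 Å too long, which counts as a hit.

Now the new carbon-oxygen bond, where the ring has O9-C5 at 1.42 Å at the product end of the path and the saddle point has O9-C5 at 2.04 Å at the transition state. The forecast of 2.38 Å for O9-C5 proved 0.34 Å too long. The guess that C1-C7 would be clearly shorter than O9-C5 at the saddle point does not hold: O9-C5 is the shorter.

What does it cost to distort the partners into this geometry? The electronic distortion energy of partner B at B3LYP-D3(BJ)/def2-SVP in the gas phase, 11.7 kcal/mol, is smaller than that of partner A, 15.8 kcal/mol. The other term in the calculation is an electronic interaction energy of -25.4 kcal/mol between the two distorted partners at the transition state at B3LYP-D3(BJ)/def2-SVP in the gas phase.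

That leaves the look of the transition state. Bond orders are Wiberg bond orders in the IAO basis and charges are IAO charges, at B3LYP-D3(BJ)/def2-SVP. How far have the new bonds come? The bond order of C1-C7 at the transition state, 0.44, and that of O9-C5, 0.39, are about the same. Put as progress, C1-C7 has made 45% of its change in bond order at the transition state, and O9-C5 has made 40% of its change in bond order. On average the two forming bonds stand at 42% of their change in bond order. The computed structure also has a synchronicity of 0.93 at the transition state. Look at the imaginary mode too: C1-C7 makes up 67% of the stretching of the two forming bonds in the imaginary mode, and O9-C5 makes up 33% of the stretching of the two forming bonds in the imaginary mode. What of the bonds that partner A and partner B brought along? The calculation has a bond order of 1.35 for C1-N2 at the transition state, a bond order of 1.34 for C7-C5 and a bond order of 1.23 for N2-O9. The blind forecast that the transition state would be early does not hold: the transition state is central.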